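Notes to self on this step: `CO[C@@:6]12[CH:4]=[CH:3][C@@H:1]([O:11][C:10]1=O)[C:9](SC)=[CH:2]2>>CO[c:6]1[cH:4][cH:3][cH:1][c:9](SC)[cH:2]1.O=[C:10]=[O:11]`.

The forecaster thought of a bridge leaving in one piece and a carbocycle left behind to become an aromatic ring. The step drawn here, read from left to right, is a retro-Diels-Alder loss of carbon dioxide from the bicyclic adduct of a 2-pyrone and an alkyne.

Reading the drawing: C6, C4, C3, C1, C9 and C2 make up the six-membered carbocycle, and a lactone bridge of C10 and O11 spans C6 and C1. C6 carries the methoxy group and C9 the methylthio group. C10 also carries the carbonyl oxygen. C6-C10 and C1-O11 are the two bonds that break, and C10 leaves with O11 and the carbonyl oxygen as carbon dioxide. In the product C6 keeps the methoxy group and C9 keeps the methylthio group, so the two groups sit with C2 between them.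

The forecaster reasoned that the methoxy group would support cation character at C6 during the stretching of C6-C10. It reasoned, probably mistakenly, that the methylthio group on C9 would stabilize positive character at C1 during the stretching of C1-O11; C9 is the middle carbon of the allyl unit from C1 to C2, so the sulfur cannot share that charge by resonance. The departing fragment was thought to take up the negative charge. The forecaster expected a somewhat polarized transition state with both bonds well stretched. The forecaster argued that the carbon-carbon bond should stretch more than the carbon-oxygen bond because it would be the more polarizable of the two. The forecaster mistakenly counted donor groups on both termini, though the methylthio group is on C9 and not on C1, and judged that they should lower the barrier and that the gain of the aromatic ring should lower it further. The forecaster pictured a stiff bicyclic frame that would need both bonds stretched hard before the ring could flatten. The forecaster concluded that the transition state should be central, since both bonds would lie beyond their equilibrium values while the ring would stay unflattened.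

Now to the calculation. For the energies, barriers are counted from the minimum at the reactant end of the path; unless something else is named they are given in electronic energy, in the gas phase, at ωB97M-V/def2-TZVP//B3LYP-D3(BJ)/def2-SVP. The climb comes out as a 19.7 kcal/mol barrier in electronic energy above the minimum at the reactant end of the path at ωB97M-V/def2-TZVP//B3LYP-D3(BJ)/def2-SVP in the gas phase. The blind forecast of 25.0 kcal/mol for the barrier in electronic energy above the minimum at the reactant end of the path at ωB97M-V/def2-TZVP//B3LYP-D3(BJ)/def2-SVP in the gas phase lies 5.3 kcal/mol over the calculated value. Across the step the calculation has a reaction energy of -50.3 kcal/mol in electronic energy between the minima at the two ends of the path at ωB97M-V/def2-TZVP//B3LYP-D3(BJ)/def2-SVP in the gas phase.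

The saddle point has a single imaginary frequency of 660i cm-1. Along the path the bonds change in one stage. C6-C10 makes up 49% of the stretching of the two breaking bonds in the imaginary mode, and C1-O11 makes up 51% of the stretching of the two breaking bonds in the imaginary mode.

Now the geometry, carbon-carbon bond in hand. The optimised structures have C6-C10 at 1.57 Å at the reactant end of the path and C6-C10 at 1.81 Å at the transition state. The forecast of 2.25 Å for C6-C10 is 0.44 Å longer than the calculated value. For the bond to oxygen, the path runs from C1-O11 at 1.46 Å at the reactant end of the path to C1-O11 at 1.86 Å at the transition state. The forecast of 2.05 Å for C1-O11 is 0.19 Å longer than the calculated value. The guess that the carbon-carbon bond would stretch more than the carbon-oxygen bond does not hold.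

One definition for what comes next: by bond order is meant the Wiberg bond order in the IAO basis, by charge the IAO charge, at B3LYP-D3(BJ)/def2-SVP. Around the carbocycle the optimised structure has C4-C3 with a bond order of 1.69 at the transition state and C2-C9 with a bond order of 1.65, the two bonds drawn double in the reactant. On C6 the ring bonds stand as C6-C4 with a bond order of 1.09 at the transition state and C6-C2 with a bond order of 1.06. On C1 they stand as C3-C1 with a bond order of 1.17 and C1-C9 with a bond order of 1.12. In the leaving unit the structure has O11-C10 with a bond order of 1.40.

How far have the two breaking bonds come? The same structure has C6-C10 with a bond order of 0.58 and C1-O11 with a bond order of 0.49. C6-C10 has covered 34% of the way to its product bond order, and C1-O11 has covered 45% of the way to its product bond order. The two breaking bonds have made 40% of their change in bond order on average. The blind forecast that the transition state would be central does not hold: this is an early transition state.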